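`CC[NH+:7](CC)[BH3-:5].C[C:3](C(F)(F)F)=[O:6]`

The nitrogen N7 of the amine borane `[BH3-:5][NH+:7](CC)CC` bears two ethyl groups, the hydrogen H7 and the boron B5, and it carries a formal positive charge. B5 bears three hydrogens, one of them named H5, and it carries a formal negative charge. H7 and H5 therefore stand on neighbouring atoms, one at each end of the B5-N7 bond. The partner `C[C:3](=[O:6])C(F)(F)F` is a ketone: its carbonyl carbon C3 bears a methyl group and a trifluoromethyl group and is doubly bonded to the oxygen O6, which bears nothing else. The three fluorines stand on the carbon bonded directly to C3, and none of them is on a reacting atom. The step as drawn is `CC[NH+:7](CC)[BH3-:5].C[C:3](C(F)(F)F)=[O:6]>>CC[N:7](CC)[BH2:5].C[C@@H:3](C(F)(F)F)[OH:6]`. As drawn, from left to right, this step is a transfer of two hydrogens from an amine borane to a carbonyl group. On the nitrogen side, H7-N7 breaks and the new bond H7-O6 forms. On the boron side, B5-H5 breaks and the new bond H5-C3 forms. C3-O6 drops to a single bond. B5-N7 is drawn as a single bond on both sides of the arrow, and the formal charges on N7 and B5 are absent from the right-hand side. In the alcohol `C[C@H:3]([OH:6])C(F)(F)F`, C3 now bears the former H5 and a hydroxyl group made of O6 and the former H7, beside its methyl and trifluoromethyl groups; with four different groups, C3 is a stereocentre, drawn in one configuration. In the aminoborane `[BH2:5][N:7](CC)CC`, N7 bears its two ethyl groups and B5, and B5 bears two hydrogens. Electronic energies in the gas phase, barriers from the complex of the two partners; both levels on geometries from B3LYP-D3(BJ)/def2-SVP. From the separated molecules this step's barrier at M06-2X/def2-TZVP reads -0.7 kcal/mol: the minus sign means that the saddle point lies below them; they first bind to a complex 10.1 kcal/mol below them, and from that complex the barriers here are counted. The barrier of this step: 9.4 kcal/mol at M06-2X/def2-TZVP; 11.1 kcal/mol at ωB97M-V/def2-TZVP; the move, +1.7 kcal/mol. Among the 155 steps of its class computed alike the median move is +2.3 kcal/mol; between +1.7 kcal/mol and +2.9 kcal/mol lie eight of ten: this step lies at the lower edge of that span. What to allow for on a next step of this class computed alike: 0.6 kcal/mol around the barrier at M06-2X/def2-TZVP with the class's median added, as in eight of ten or more of these steps. This step's own sum, 11.7 kcal/mol, misses its barrier at ωB97M-V/def2-TZVP by 0.6 kcal/mol: within the allowance; with nothing added the two barriers lie 1.7 kcal/mol apart; this step is one of the 155 steps counted.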